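A forecaster working blind saw the structures, the bonds that change, the level and the medium, and it saw no number of the calculation. The reaction before it was `Clc1ccc([N:9]=[N+:3]=[N-:5])cc1.C/[CH:1]=[CH:8]\CC#N>>C[C@H:1]1[N:9](c2ccc(Cl)cc2)[N:3]=[N:5][C@H:8]1CC#N`. The step drawn here, read from left to right, is a 1,3-dipolar cycloaddition of an azide to an alkene. Partner A is `[N-:5]=[N+:3]=[N:9]c1ccc(Cl)cc1`, which bears N3, N5 and N9, and partner B is `C/[CH:1]=[CH:8]\CC#N`, which bears C1 and C8. In partner A the para-chlorophenyl ring is bonded to N9, N3 is the middle nitrogen of the chain and N5 is its terminal nitrogen. In partner B the double bond joins C1 and C8, C1 carries a methyl group, C8 carries a cyanomethyl group, and the two groups stand cis. Two bonds form, N9-C1 and N5-C8, and the middle nitrogen takes no bond to carbon. The product is a five-membered ring of three nitrogens and two carbons.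

The forecaster judged the alkene to be essentially unactivated. It reasoned that a methylene insulated the cyano group from the double bond, and it concluded that neither substituent would polarize the alkene strongly. The forecaster expected a sluggish addition because it saw nothing that would lower the barrier. The cis substituents on the two alkene carbons should add to the difficulty of the approach. The forecaster inferred from these small electronic differences that the two forming bonds would have similar lengths. It guessed that N9-C1 would be a little shorter than N5-C8. The forecaster pictured a central transition state.

In the calculation the saddle point has a single imaginary frequency of 352i cm-1, and the path has a single stage. At this saddle point the reacting atoms form a ring of five atoms. On the side of the aryl-bearing nitrogen, the optimised structure has an N9-C1 distance of 2.22 Å at the transition state. The forecast of 2.20 Å for N9-C1 proved 0.02 Å too short, which counts as a hit. The terminal nitrogen of the azide faces C8 at an N5-C8 distance of 2.11 Å; on this bond, the forecast of 2.25 Å for N5-C8 proved 0.14 Å too long, which counts as a hit. N5-C8 at the transition state, 2.11 Å, is shorter than N9-C1, 2.22 Å. The forecaster's guess that N9-C1 would be the shorter of the two does not hold. Ring closure ends with an N9-C1 distance of 1.48 Å at the product end of the path and an N5-C8 distance of 1.48 Å. In the motion across the saddle point, of the stretching of the two forming bonds in the imaginary mode, N9-C1 makes up 38%.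

Bond orders are Wiberg bond orders in the IAO basis and charges are IAO charges, at B3LYP-D3(BJ)/def2-SVP. The two new bonds stand at N9-C1 with a bond order of 0.29 at the transition state and N5-C8 with a bond order of 0.37. Within the skeletons of the partners, the optimised structure has N9-N3 with a bond order of 1.39, C1-C8 with a bond order of 1.52 and N5-N3 with a bond order of 2.08. N9-C1 stands at 30% of its change in bond order, and N5-C8 stands at 37% of its change in bond order. The same structure has a synchronicity of 0.90 at the transition state. How far along the path does the saddle point lie? The two forming bonds have made 34% of their change in bond order on average at the transition state; the blind forecast that the transition state would be central does not hold: this is an early transition state.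

The energy of the step comes next. The setting, unless another is named: electronic energy, ωB97M-V/def2-TZVP//B3LYP-D3(BJ)/def2-SVP, the gas phase, with a barrier measured from the separated molecules. The climb to the saddle point can be divided between the partners. The electronic distortion energy of partner A at B3LYP-D3(BJ)/def2-SVP in the gas phase, 21.5 kcal/mol, is larger than that of partner B, 7.2 kcal/mol. The 21.5 kcal/mol of electronic energy to distort partner A, the 7.2 kcal/mol of electronic energy to distort partner B and the electronic interaction energy of -17.1 kcal/mol between them add up to the barrier of 11.6 kcal/mol in electronic energy above the separated molecules at B3LYP-D3(BJ)/def2-SVP in the gas phase. The orbitals of the separated partners enter through two gaps: the gap from the HOMO of partner A to the LUMO of partner B at B3LYP-D3(BJ)/def2-SVP, 6.2 eV, and the gap from the HOMO of partner B to the LUMO of partner A at B3LYP-D3(BJ)/def2-SVP, 6.1 eV, are about the same. Between the partners, partner A has taken up 0.09 e of charge at the transition state, and partner B has given up 0.09 e of charge at the transition state. Over the whole step the calculation arrives at a reaction energy of -32.5 kcal/mol at ωB97M-V/def2-TZVP//B3LYP-D3(BJ)/def2-SVP in the gas phase, in electronic energy, between the separate, relaxed molecules of the two sides. The height of the barrier remains. Level after level on the same structures (the saddle point and the minima on both sides, from B3LYP-D3(BJ)/def2-SVP), the barrier in electronic energy above the separated molecules in the gas phase reads 11.6 kcal/mol at B3LYP-D3(BJ)/def2-SVP, 18.5 kcal/mol at B3LYP/6-31G(d), 9.9 kcal/mol at B3LYP-D3(BJ)/6-31G(d), 19.9 kcal/mol at ωB97X-D/def2-TZVP and 18.0 kcal/mol at ωB97M-V/def2-TZVP. The blind forecast of 25.0 kcal/mol for the barrier in electronic energy above the separated molecules at ωB97M-V/def2-TZVP//B3LYP-D3(BJ)/def2-SVP in the gas phase proved 7.0 kcal/mol too high.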